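Student: How high is the barrier when two hydrogens pass from one of these molecules to the other, and where does the saddle point sit?

Tutor: Start where the forecaster started, with nothing but the drawings. The forecaster thought at once of a double hydrogen transfer in which both hydrogens move through a cyclic arrangement. Before we follow that thought, let us fix the names: partner A is `C=[CH:5][NH:1]C`, which bears N1, H5, C5 and H1, and partner B is `[CH2:6]=[N:2]C`, which bears N2 and C6. Reading the drawn structures, H1 leaves N1 and ends on C6, and H5 leaves C5 and ends on N2. So H1-N1 breaks and H5-C5 breaks, while C6-H1 forms and N2-H5 forms. The reacting atoms close a ring of six at the transition state.

From there the forecaster reasoned that the energy balance of the step should decide both the barrier and the place of the saddle point. It reasoned that hydrogenating partner B would release energy, but that turning partner A into a cumulated system would cost more. The step was therefore expected to run against the energy gradient, and the transition state was expected to be late. The forecaster judged the bond from nitrogen to H1 to be the one that would stretch readily, and it thought the vinylic bond to H5 would be the hard one to break. Both hydrogens were expected to stand around the midpoint of their journey or beyond it, with H1 expected to be somewhat farther from N1 than H5 from N2. A neutral transfer of this kind, with a vinylic hydrogen to be removed, should in the forecaster's view meet a high barrier.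

Now the geometry of the saddle point. In the reactant we begin with H1-N1 at 1.02 Å at the reactant end of the path, and the optimised structure then has H1-N1 at 1.26 Å at the transition state. On this distance, the forecast of 1.32 Å for H1-N1 is 0.06 Å longer than the calculated value and counts as a hit. The other hydrogen is on its way to N2, where the calculation finds N2-H5 at 1.19 Å. The forecast of 1.28 Å for N2-H5 is 0.09 Å longer than the calculated value and counts as a hit.

Lengths tell only part of how far the bonds have come, and for the rest we need a convention: charges are IAO charges and bond orders are Wiberg bond orders in the IAO basis. Among the breaking bonds, H5-C5 stands at 65% of its change in bond order at the transition state, and H1-N1 stands at 42% of its change in bond order. On this measure, the guess that H1-N1 would give way more readily than the vinylic H5-C5 does not hold. Among the forming bonds, N2-H5 stands at 64% of its change in bond order, and C6-H1 stands at 46% of its change in bond order. Over the whole set, the four forming and breaking bonds have made 54% of their change in bond order on average. As to the place of the saddle point, the blind forecast that the transition state would be late does not hold: the saddle point is central.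

That leaves your question about the height. A word on bookkeeping comes in here: barriers are counted from the complex of the two partners; unless something else is named they are given in electronic energy, in the gas phase, at B3LYP-D3(BJ)/def2-SVP. For this step the computed climb is a barrier of 57.9 kcal/mol in electronic energy above the complex of the two partners at B3LYP-D3(BJ)/def2-SVP in the gas phase. Set against that number, the blind forecast of 38.0 kcal/mol for the barrier in electronic energy above the complex of the two partners at B3LYP-D3(BJ)/def2-SVP in the gas phase lies 19.9 kcal/mol under the calculated value.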